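Look at the groups around the reacting atoms: one carbon carries three hydrogens and a hydroxyl group, and the other is a carbonyl carbon carrying a difluoromethyl group and a cyclobutyl ring. The reaction as drawn is `[CH3:1][OH:5].FC(F)[C:3](C1CCC1)=[O:2]>>[CH2:1]=[O:5].FC(F)[C@H:3](C1CCC1)[OH:2]`. As drawn, from left to right, this step is an uncatalysed transfer of two hydrogens from an alcohol to a carbonyl group.

The alcohol is methanol, `[CH3:1][OH:5]`, the smallest one a chemist keeps on the shelf. Its carbon is C1, and one of the three hydrogens on that carbon is named H1. Its oxygen is O5, which carries H5. The partner is a ketone, `[O:2]=[C:3](C(F)F)C1CCC1`. Its carbonyl carbon is C3 and its carbonyl oxygen is O2. One neighbour of C3 is the difluoromethyl carbon, which carries two fluorines and one hydrogen. The other neighbour is a ring carbon of the cyclobutyl group, a ring of four carbons, and that ring carbon carries one hydrogen.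

Four single bonds to hydrogen change in this step. H1-C1 breaks and H1-C3 forms, so H1 is bonded to carbon on both sides of the arrow. O5-H5 breaks and H5-O2 forms, so H5 is bonded to oxygen on both sides. C1-O5 rises to a double bond, and C3-O2 drops to a single bond. The fluorines, the ring and the two remaining hydrogens on C1 stay as drawn.

The right side shows formaldehyde, `C=O`, and a secondary alcohol, `[OH:2][C@H:3](C(F)F)C1CCC1`. Its C3 is a new stereocentre bearing a hydrogen, a hydroxyl group, the difluoromethyl group and the cyclobutyl ring.

In this class two molecules meet at the saddle point; level, geometries and harmonic frequencies: B3LYP-D3(BJ)/def2-SVP; ideal gases, 298.15 K, 1 atm each; barriers count from the separated molecules. The Gibbs free energy of activation is the electronic barrier plus the changes in zero-point energy and thermal enthalpy, plus the entropy term, which is minus the temperature times the change in entropy. 19.3 kcal/mol in electronic energy, 29.2 kcal/mol in free energy: a correction of +9.9 kcal/mol. By itself the entropy term is +13.6 kcal/mol: two molecules that moved freely are one unit at the saddle point, and that motion is now vibration. Four in five of 91 counted reactions of the class show a correction from +8.9 kcal/mol to +10.4 kcal/mol, median +9.7 kcal/mol; here it lies inside that range. Among these reactions a correction of +9.7 kcal/mol brought the electronic barrier to the one in free energy, within a margin of 0.8 kcal/mol, in at least four cases in five. Here: 29.0 kcal/mol by the sum, 29.2 kcal/mol by the calculation: 0.2 kcal/mol apart, inside the margin. On the same geometries the more reliable ωB97M-V/def2-TZVP gives this step an electronic barrier of 28.8 kcal/mol.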